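`CO[c:7]1o[cH:5][cH:9][cH:1]1.FC(F)[CH:6]=[O:8]`

Across five additions that differ only in the group on C7, how high is the barrier, and which other quantity changes from member to member along with it?

Take the methoxy member, `CO[c:7]1o[cH:5][cH:9][cH:1]1.FC(F)[CH:6]=[O:8]>>CO[C@:7]12O[C@H:5]([CH:9]=[CH:1]1)[C@@H:6](C(F)F)[O:8]2`, and the bromo member, `Br[c:7]1o[cH:5][cH:9][cH:1]1.FC(F)[CH:6]=[O:8]>>FC(F)[C@@H:6]1[C@@H:5]2O[C@@:7](Br)([CH:1]=[CH:9]2)[O:8]1`. Each starts from a five-membered ring with one oxygen in it, and that oxygen is bonded to C5 and C7. The carbonyl compound in all five members is `[O:8]=[CH:6]C(F)F`, where C6 bears the difluoromethyl group and a double bond to O8.

Reading the two sides of the arrow, two bonds form in every member: C5-C6 and C7-O8. C6-O8 drops to a single bond. C5-C9 and C1-C7 drop to single bonds, and C9-C1 rises to a double bond. The atoms C5, C9, C1, C7, O8 and C6 form a ring of six atoms at the transition state. In the drawn product, the original five-membered ring remains, and a second five-membered ring runs through C5, C6, O8, C7 and the ring oxygen. C7 ends up bonded to the ring oxygen, O8, C1 and the varied group.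

What differs? The other three starting rings are `CC(=O)N[c:7]1[cH:1][cH:9][cH:5]o1` in the acetamido member, `CC[c:7]1[cH:1][cH:9][cH:5]o1` in the ethyl member and `CS[c:7]1[cH:1][cH:9][cH:5]o1` in the methylthio member. The varied group stands directly on C7, a reacting atom, and C5 bears a hydrogen in all five members. The members can be grouped by the atom joined to C7. In the methoxy member this atom is oxygen and in the methylthio member it is sulfur, and each of these bears one methyl group. In the acetamido member it is nitrogen, bearing a hydrogen and a carbonyl carbon. In the ethyl member it is carbon, bearing a methyl group and two hydrogens. In the bromo member it is bromine, a single atom with nothing beyond it.

How high is the climb in each member? Throughout, energies are given in electronic energy at ωB97M-V/def2-TZVP//B3LYP-D3(BJ)/def2-SVP in the gas phase and a barrier is counted from the separated molecules, unless something else is named. The calculation finds a range of 9.9 kcal/mol between the lowest and the highest value of the barrier in electronic energy above the separated molecules at ωB97M-V/def2-TZVP//B3LYP-D3(BJ)/def2-SVP in the gas phase in the series. Member by member, the answer comes out in rising order of the barrier in electronic energy above the separated molecules at ωB97M-V/def2-TZVP//B3LYP-D3(BJ)/def2-SVP in the gas phase: the methoxy member, 7.9 kcal/mol; the acetamido member, 11.0 kcal/mol; the methylthio member, 13.6 kcal/mol, and the ethyl member, 14.3 kcal/mol, about the same; the bromo member, 17.8 kcal/mol.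

The next quantity is the energy of the whole change, from the separate molecules to the bicyclic product. In rising order of the reaction energy in electronic energy between the separate, relaxed molecules of the two sides at ωB97M-V/def2-TZVP//B3LYP-D3(BJ)/def2-SVP in the gas phase: the methoxy member, -13.1 kcal/mol; the acetamido member, -8.9 kcal/mol, and the ethyl member, -8.3 kcal/mol, about the same; the bromo member, -6.5 kcal/mol, and the methylthio member, -6.3 kcal/mol, about the same. Does the reaction energy go along with the barrier here?

Among the five members, in every pair that differs in both, the lower barrier in electronic energy above the separated molecules at ωB97M-V/def2-TZVP//B3LYP-D3(BJ)/def2-SVP in the gas phase goes with the lower reaction energy between the separate, relaxed molecules of the two sides; in two further pairs the barrier differs though the reaction energy does not.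

Now the transition states themselves. For these, by bond order is meant the Wiberg bond order in the IAO basis, by charge the IAO charge, at B3LYP-D3(BJ)/def2-SVP. Where on the path does each one stand? The transition state is central in all five members. How far have the two new bonds come? Here on average the two forming bonds stand at 43% of their change in bond order at the transition state of the methoxy member, and on average the two forming bonds stand at 49% of their change in bond order at the transition state of the bromo member. For the remaining three, on average the two forming bonds stand at 47% of their change in bond order at the transition state of the acetamido member; on average the two forming bonds stand at 49% of their change in bond order at the transition state of the ethyl member; on average the two forming bonds stand at 50% of their change in bond order at the transition state of the methylthio member.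

Which of the two new bonds has come further in the methoxy and bromo members? At the transition state of the methoxy member, C7-O8 is less advanced than C5-C6, and C5-C6 is further along than C7-O8 at the transition state of the bromo member. How evenly do the two bonds change? The calculation places a synchronicity of 0.55 at the transition state of the methoxy member beside a synchronicity of 0.70 at the transition state of the bromo member. The other three stand at a synchronicity of 0.60 at the transition state of the acetamido member, a synchronicity of 0.62 at the transition state of the methylthio member and a synchronicity of 0.72 at the transition state of the ethyl member.

Charges come next, atom by atom, starting at the two carbons of the new bond C5-C6. In the optimised structures, one member has a charge of 0.02 e on C5 at the transition state of the methoxy member and a charge of 0.12 e on C6. Beside these stand a charge of 0.03 e on C5 at the transition state of the bromo member and a charge of 0.10 e on C6.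

What charge sits on O8, the atom that loses its double bond to C6 and gains a bond to C7? In rising order of the charge on O8 at the transition state: the methoxy member, -0.56 e, and the acetamido member, -0.55 e, and the methylthio member, -0.54 e, about the same; the ethyl member, -0.51 e, and the bromo member, -0.49 e, about the same. Does the charge on O8 go along with the barrier?

Among the five members, in every pair that differs in both, the lower barrier in electronic energy above the separated molecules at ωB97M-V/def2-TZVP//B3LYP-D3(BJ)/def2-SVP in the gas phase goes with the more negative charge on O8 at the transition state; in four further pairs the barrier differs though that charge does not.

The remaining atom is C7, the carbon that bears the varied group. In rising order of the charge on C7 at the transition state: the methylthio member, 0.17 e; the bromo member, 0.21 e; the ethyl member, 0.32 e; the acetamido member, 0.40 e; the methoxy member, 0.48 e. Does the charge on C7 go along with the barrier too?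

Among the five members, in eight of the nine pairs that differ in both, the lower barrier in electronic energy above the separated molecules at ωB97M-V/def2-TZVP//B3LYP-D3(BJ)/def2-SVP in the gas phase goes with the more positive charge on C7 at the transition state, in the other one with the less positive.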